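Notes on this step, for later. What the forecaster could see: the structures, the bonds that change, the level, the medium and what was asked. What it could not see: any number from the calculation.

The reaction as drawn: `C[C:8](C)([CH3:3])[O:6][C:9](N(c1nc(cs1)-c1ccc(O)cc1O)/C=C/C(=O)C)=[O:7]>>Oc1cc(c(-c2nc(sc2)N(/C=C/C(=O)C)[C:9]([OH:7])=[O:6])cc1)O.[C:8](C)(C)=[CH2:3]`

Read left to right, the step is a loss of isobutene from a tert-butyl carbamate.

Reading the drawing: C9 is the carbamate carbon, with O7 as its carbonyl oxygen and O6 as the link to C8. C8 is the tertiary carbon, bearing two methyl groups and the methyl carbon C3, and H3 is on C3. The carbamate nitrogen also carries the thiazole ring and the arm with the acetyl group. O7-H3 forms, while O6-C8 and C3-H3 break. C9-O7 falls to a single bond, C9-O6 rises to a double bond, and C8-C3 becomes double.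

From these structures the forecaster pictured a polar saddle point. The forecaster reasoned that O6-C8 would stretch well ahead of the proton transfer. C8 should then take on tertiary carbocation character. Its three substituents should stabilise that charge, so O6-C8 should be very long at the saddle point. The forecaster expected H3 to be only partly transferred and somewhat nearer C3. A basic O7 should pull it from an acidified methyl group.

For the barrier, the forecaster reasoned that the electron-poor thiazole and the acetyl-bearing arm would share the nitrogen lone pair and make the carbamate a better leaving group. The forecaster thought O7 would also become slightly less basic, so that these effects would partly cancel and give a small net lowering. The forecaster reasoned that charge separation in the gas phase would keep the barrier high. It reasoned that the entropy penalty would be small and that the free energy barrier would stay close to the enthalpy barrier.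

Now the calculation. The origin of the energies and coordinates is OrbMol v2, a neural network potential. The potential was built to copy ωB97M-V/def2-TZVPD. A small network taught on like steps at the potential's target DFT level corrected the electronic energies. For the rest of these notes, counting starts at the path's first minimum, with gas-phase free energy (Grimme's treatment of low modes, at 298 K and 1 atm).

The calculation gives this step a 33.3 kcal/mol barrier. The blind forecast of 34.0 kcal/mol for the barrier was 0.7 kcal/mol too high. The overall balance of the step is a reaction energy of 9.8 kcal/mol from the first minimum to the last, the products lying together as one complex. A single initial conformer underlies the barrier.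

Bond orders come in below, and the bond orders are of Wiberg's kind, from GFN2-xTB. Around C9 the computed structure has a C9-O7 bond order of 1.37 in the transition state and a C9-O6 bond order of 1.51. On the alkene side stands a C8-C3 bond order of 1.37.

Bond by bond now. For O6-C8 the computation returns an O6-C8 bond order of 0.12. Its distances are an O6-C8 distance of 1.48 Å at the reactant end and an O6-C8 distance of 2.33 Å at the saddle. The forecast of 2.30 Å for O6-C8 came out 0.03 Å too short.

Over at the oxygen that receives H3, the computed structure has O7-H3 at 1.46 Å at the saddle and an O7-H3 bond order of 0.24. The product acid carries O7-H3 of length 0.98 Å at the end of the path.

That leaves the methyl group, with a C3-H3 bond order of 0.56 at the saddle point. Its distances are a C3-H3 distance of 1.09 Å at the reactant end of the path and a C3-H3 distance of 1.23 Å at the saddle point. The guess of 1.28 Å for C3-H3 proved 0.05 Å too long. Thermal terms were taken from the uncorrected potential.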